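Notes to self on one pair of rival additions. Start with what sits on each reacting atom. One molecule is `C[N+:8](=[CH2:3])[N-:6]C(=O)C(F)(F)F`. Its central nitrogen N8 carries a methyl group and is double-bonded to C3, a plain methylene end with two hydrogens. N6, drawn as the anionic end, is bonded to N8 and bears a trifluoroacetyl group. The other molecule is `N#CC[C:5]#[CH:4]`, a terminal alkyne. C4 carries only its hydrogen, and C5 carries a cyanomethyl group, with the cyano group one saturated carbon away from the triple bond.

C3 and N6 are the two ends that can take new bonds, and the alkyne offers two carbons, so there are two ways to pair them. The path named substituted carbon at carbon is `C[N+:8](=[CH2:3])[N-:6]C(=O)C(F)(F)F.N#CC[C:5]#[CH:4]>>C[N:8]1[CH2:3][C:5](CC#N)=[CH:4][N:6]1C(=O)C(F)(F)F`: here C3-C5 forms and N6-C4 forms. The path named substituted carbon at nitrogen is `C[N+:8](=[CH2:3])[N-:6]C(=O)C(F)(F)F.N#CC[C:5]#[CH:4]>>C[N:8]1[CH2:3][CH:4]=[C:5](CC#N)[N:6]1C(=O)C(F)(F)F`: here C3-C4 forms and N6-C5 forms. On both, C3-N8 drops to a single bond and the triple bond between C4 and C5 ends up double. Each product, as drawn, holds a five-membered ring. The only drawn difference is where the cyanomethyl-bearing carbon lands: beside the methylene carbon in one product, beside the acylated nitrogen in the other.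

From the structures alone the forecaster expected that the trifluoroacetyl group would pull electrons off N6, and so mistook C3 for the nucleophilic end, which in an azomethine imine like this one is the end nitrogen, N6. It reasoned that the cyanomethyl group would polarize the triple bond only weakly. It expected the unsubstituted C4 to carry the larger coefficient in the alkyne acceptor orbital. It thought that C5 would be the end better able to take the bond to nitrogen. That pairing would put C3 on C4 and N6 on C5. The forecaster thought that the size of the trifluoroacetyl group would push the other way, but that the group could turn aside. It judged that the supposed electronic matching would outweigh this. The forecaster expected that the substituted carbon at nitrogen path would have the lower barrier.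

Unless the sentence names something else, read every energy as electronic energy at ωB97M-V/def2-TZVP on geometries from B3LYP-D3(BJ)/def2-SVP in the gas phase and every barrier as measured from the separated molecules. The blind forecast that the substituted carbon at nitrogen path would have the lower barrier does not hold: the barrier in electronic energy above the separated molecules at ωB97M-V/def2-TZVP//B3LYP-D3(BJ)/def2-SVP in the gas phase on the substituted carbon at nitrogen path, 12.1 kcal/mol, and that on the substituted carbon at carbon path, 11.5 kcal/mol, are about the same. Put as a gap, the barrier in electronic energy above the separated molecules at ωB97M-V/def2-TZVP//B3LYP-D3(BJ)/def2-SVP in the gas phase of the substituted carbon at carbon path and that of the substituted carbon at nitrogen path lie 0.6 kcal/mol apart, which counts as about the same. The substituted carbon at carbon path and the substituted carbon at nitrogen path lie too close to name a winner.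

Now the transition states themselves. By bond order is meant the Wiberg bond order in the IAO basis, by charge the IAO charge, at B3LYP-D3(BJ)/def2-SVP. On where along the reaction coordinate they sit, the transition state is early in both paths. Side by side, the two paths are about the same in the mean share of their change in bond order that the two forming bonds have made, the charge on C3, the charge on N6 and the synchronicity, all at the transition state.

That leaves the two alkyne carbons to look at, the atoms that differ in what they meet. With C5 meeting N6, the calculation has -0.26 e on C4 at the transition state of the substituted carbon at nitrogen path, next to 0.03 e on C5. Swap the ends, with C4 meeting N6, and the same two atoms carry -0.14 e on C4 at the transition state of the substituted carbon at carbon path, next to -0.10 e on C5.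

Two things remain to note down. For the relaxed products at the far end of each path, the reaction energy in electronic energy between the separate, relaxed molecules of the two sides at ωB97M-V/def2-TZVP//B3LYP-D3(BJ)/def2-SVP in the gas phase on the substituted carbon at carbon path, -60.2 kcal/mol, is higher than that on the substituted carbon at nitrogen path, -61.7 kcal/mol. And for the same pair of barriers from the method behind the geometries, the barrier in electronic energy above the separated molecules at B3LYP-D3(BJ)/def2-SVP in the gas phase on the substituted carbon at nitrogen path, 6.3 kcal/mol, and that on the substituted carbon at carbon path, 5.4 kcal/mol, are about the same.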